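The forecaster saw the drawn structures and the list of bonds that change, and it saw none of the numbers of the calculation. The reaction as drawn is `N[C@@H]1CCCC21CCN([c:10]1[cH:4][c:8](c(nc1CO)Sc1c(c(ccc1)Cl)Cl)[O:3][C:5](C)([CH:9]=[CH2:2])C)CC2>>[C@@H:4]1([C:8](=[O:3])C(=NC(=[C:10]1N1CCC2(CC1)CCC[C@H]2N)CO)Sc1c(c(ccc1)Cl)Cl)[CH2:2][CH:9]=[C:5](C)C`. The change drawn is a Claisen shift of an allyl aryl ether. In the reactant, O3 links C8 of the pyridine ring to C5, and C5 carries two methyl groups and the vinyl group made up of C9 and C2. C4 is the ring carbon with a hydrogen, between C8 and C10, and C10 bears the piperidine nitrogen. In the product, C2-C4 is a new bond and C5-O3 is lost. There C4 carries a hydrogen and the new chain, O3 is a carbonyl oxygen on C8, C2-C9 has dropped to a single bond, and C5 and C9 share a double bond.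

The forecaster reasoned that the main cost would be the ring's loss of its aromatic character. It thought that several features would lower the barrier. The two methyl groups on C5 should weaken C5-O3. The forecaster expected substitution to stabilize the developing allyl fragment. The amino group on C10 should push electron density toward C4 and make C4 more nucleophilic. The same group was thought to stabilize the product through a vinylogous amide arrangement. The pyridine ring was thought to be cheaper to convert than a benzene ring. The piperidine next to C4 should work a little against these effects. The forecaster expected the tertiary centre to stretch C5-O3 beyond its value in simple allyl aryl ethers. The forecaster expected C2-C4 to remain long because the electron-rich ring and the cation-like allyl fragment would interact at long range.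

The scale is gas-phase electronic energy, from the reactant-side minimum. Behind energies and geometries stands OrbMol v2 (a neural network potential). For the step as drawn, the computation gives a barrier of 33.1 kcal/mol. The blind guess of 30.5 kcal/mol for the barrier was 2.6 kcal/mol too low. The two sides of the step differ by a 7.1 kcal/mol reaction energy, between the minima at either end. The barrier rests on one initial conformer.

GFN2-xTB supplied the Wiberg bond orders. The transition state has C2-C4 with a bond order of 0.33 at the saddle point and C5-O3 with a bond order of 0.24. The bonds around them appear as O3-C8 with a bond order of 1.46, C9-C5 with a bond order of 1.41 and C2-C9 with a bond order of 1.48. The ring bonds at C4 appear as C8-C4 with a bond order of 1.20 and C4-C10 with a bond order of 1.21.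

The carbon-oxygen bond that breaks appears as C5-O3 measuring 1.46 Å at the start of the path and as C5-O3 measuring 2.17 Å at the saddle point. The forecast of 2.38 Å for C5-O3 came out 0.21 Å too long. For the new carbon-carbon bond, the optimised structures have a C2-C4 distance of 1.57 Å at the path's product end and C2-C4 measuring 2.20 Å at the saddle point. The forecast of 2.45 Å for C2-C4 ended up 0.25 Å too long. The potential stands in for ωB97M-V with def2-TZVPD. A fit to DFT on steps of this kind lowered the energy of the saddle point by three tenths of a kcal/mol.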